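`Clc1ccccc1[C:9](/[CH:7]=[CH:6]\[CH:5]=[CH2:4])=[O:2]`

Which bonds have to be made and broken here: does C4-O2 appear, and what becomes of C9-O2? Read the reaction as drawn: `Clc1ccccc1[C:9](/[CH:7]=[CH:6]\[CH:5]=[CH2:4])=[O:2]>>Clc1ccccc1[C:9]1=[CH:7][CH:6]=[CH:5][CH2:4][O:2]1`.

The step drawn here, read from left to right, is a 6 pi electrocyclic ring closure.

What are you starting from? The reactant is an open-chain ketone. Its carbonyl carbon C9 carries O2, an ortho-chlorophenyl group and a chain of four carbons, C7 to C4. The C6-C7 double bond of that chain is drawn cis, with C9 and C5 on the same side. C7, C6 and C5 each bear one hydrogen, and C4 is a methylene end, double-bonded to C5.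

What has to be made? One bond: C4-O2 forms, joining the methylene end to the carbonyl oxygen. What has to be broken? No atom leaves the molecule, but three double bonds each drop to a single bond: C9-O2, C4-C5 and C6-C7. And the two single bonds between them? C5-C6 rises to a double bond, and C7-C9 rises to a double bond.

What do you have at the end? The product is a six-membered ring of five carbons and one oxygen. In it, C4 is a methylene group bonded to O2, O2 bridges C4 and C9, and C9 bears the aryl group and a double bond to C7.

The two barriers told here count from the reactant at its lowest located minimum; in this class one molecule passes through the saddle point; all at B3LYP-D3(BJ)/def2-SVP, geometries and harmonic frequencies too, as an ideal gas at 298.15 K and 1 atm. Three terms lead from the electronic barrier to the free energy of activation: zero-point energy, thermal enthalpy, and minus the temperature times the entropy, each as a change. For this step the calculation gives 21.2 kcal/mol in electronic energy and 22.4 kcal/mol in free energy: its correction is +1.2 kcal/mol. Among 173 steps of this class the correction runs from 0.0 kcal/mol to +1.3 kcal/mol in four cases of five, with +0.8 kcal/mol as its median; the step told here lies inside that range. The rule to carry over: electronic barrier plus 0.8 kcal/mol gives the barrier in free energy, within 0.8 kcal/mol for at least four in five counted steps. Checked on this step itself: 22.0 kcal/mol from the rule, 22.4 kcal/mol from the calculation, a distance of 0.4 kcal/mol, inside the margin.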